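The bonds to track, all by atom label, sit in this one drawn reaction: `CC(C)C[C@H:4]1[CH2:9][C@@H:3]2[CH:8]=[CH:7][C@H:10]1[CH:5]=[CH:1]2>>CC(C)C[CH:4]=[CH2:9].[cH:3]1[cH:8][cH:7][cH:10][cH:5][cH:1]1`. As drawn, from left to right, this step is a retro-Diels-Alder loss of an alkene from a bicyclooctadiene to an arene.

Two bonds break: C3-C9 and C10-C4. Every other change on the list is a change of order between atoms that are already joined in the reactant, and every hydrogen stays on its carbon.

The reactant is a bicycle with C3 and C10 as its bridgeheads, each bearing one hydrogen. Three bridges link these two carbons. One runs from C3 through C8 and C7 to C10, with C8-C7 drawn as a double bond. A second runs from C3 through C1 and C5 to C10, with C5-C1 drawn as a double bond. The third is saturated and runs from C3 through C9 and C4 to C10. Any two bridges close a six-membered ring with the bridgeheads, so the skeleton holds three such rings. C9 is a methylene. C4 bears one hydrogen and an isobutyl group, the one substituent on the skeleton, and the drawn stereo marks sit at C3, C4 and C10.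

Cutting C3-C9 and C10-C4 releases the saturated bridge as a two-carbon unit, and C4-C9 rises to a double bond. That unit is the alkene `[CH2:9]=[CH:4]CC(C)C`, with C9 as its methylene end and C4 bearing a hydrogen and the isobutyl group. C3-C8, C3-C1, C7-C10 and C10-C5 each gain double-bond character. The ring of the two unsaturated bridges is now the benzene `[cH:3]1[cH:8][cH:7][cH:10][cH:5][cH:1]1`, in which C8-C7 and C5-C1 are ring bonds and each of the six carbons bears one hydrogen.

Both barriers count from the reactant at its lowest located minimum, at B3LYP-D3(BJ)/def2-SVP in the gas phase, with geometries and harmonic frequencies of that level; in this class one molecule passes through the saddle point. Zero-point energy is what a molecule's vibrations keep at absolute zero; a barrier takes in its change from starting point to saddle point. A correction of -2.6 kcal/mol leads from 28.3 kcal/mol in electronic energy to 25.7 kcal/mol with zero-point energy. 113 reactions of the class are counted: their median correction is -2.7 kcal/mol, and four of five run from -3.0 kcal/mol to -2.5 kcal/mol. Among these reactions a correction of -2.7 kcal/mol brought the electronic barrier to the one with zero-point energy, within a margin of 0.3 kcal/mol, in at least four cases in five. What the median correction gives here, 25.6 kcal/mol, misses the computed 25.7 kcal/mol by 0.1 kcal/mol: inside the margin.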